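The forecaster could see the structures and the bonds that change, and it could see no number of the calculation. The drawing before it is this: `C1[C@@H](N)c2[c:1]([O-:9])c(cc(c2C1)C)[C@H](CC)C.c1(ccc(F)cc1)[CH2:3][Br:7]>>N[C@H]1c2c(c(cc([C@@H](C)CC)[c:1]2[O:9][CH2:3]c2ccc(cc2)F)C)CC1.[Br-:7]`. In the drawing, O9 bears the negative charge and is bonded to the ring carbon C1. C3 is the methylene carbon of the fluorobenzyl bromide and is bonded to Br7. Between the two sides, the O9-C3 bond forms and C3-Br7 breaks. The drawing shows an SN2 attack on an alkyl halide by an aryloxide.

How high should the barrier be? The forecaster pictured O9 attacking C3 from the back and expelling bromide. It reasoned that charge spread into the ring would make O9 a moderate nucleophile. It thought a bare anion should remain reactive and that bromide should leave readily. The forecaster judged that the ring beside C3 would stabilise the flattened carbon at the saddle point.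

The forecaster expected two features of the substrate to raise the barrier. It reasoned that the branched sec-butyl group and the ring-fusion carbon beside O9 would obstruct the approach to C3. The amino group should also bind O9 through one of its hydrogens in the reactants, and part of that gain should vanish as charge moves towards bromide. It concluded with a single figure for the barrier.

What should the two lengths be? The forecaster expected a clearly exothermic step, which should make the transition state somewhat early. It thought a benzylic substitution should have a fairly loose transition state. It expected C3-Br7 to stretch moderately and O9-C3 to remain well beyond a normal ether bond. The forecaster concluded with one length for each bond.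

The source of both energies and geometries is the neural network potential OrbMol v2. For what comes next, barriers count from the partners' complex, as gas-phase electronic energy, unless said otherwise.

How high is the barrier in the calculation? The reactants face a 13.2 kcal/mol barrier. The blind forecast of 12.0 kcal/mol for the barrier was 1.2 kcal/mol too low. One initial conformer lies behind the barrier.

What does the saddle point look like? The computed structure has O9-C3-Br7 at 166° in the transition structure. GFN2-xTB gave the Wiberg bond orders and the charges.

How far have the bonds changed? The computed structure shows O9-C3 with a bond order of 0.29 at the transition state and C3-Br7 with a bond order of 0.49. Between the ring and the oxygen stands C1-O9 with a bond order of 1.28.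

What are the distances? For the bond that breaks, the computation finds C3-Br7 measuring 1.97 Å at the start of the path and C3-Br7 at 2.42 Å at the saddle point. The guess of 2.33 Å for C3-Br7 came out 0.09 Å too short. For the bond that forms, the computed values are O9-C3 at 1.44 Å in the path's last minimum and O9-C3 at 2.11 Å at the saddle point. The forecast of 2.03 Å for O9-C3 turned out 0.08 Å too short. The potential was built to copy ωB97M-V/def2-TZVPD.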